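`C/[CH:5]=[C:1](/C)C[C:2](=O)[OH:8]`

What happens to the atoms in this step, and how far is its barrier corrected?

Start with the ring of four reacting atoms at the saddle point, C1, C5, C2 and O8, and with the step as drawn: `C/[CH:5]=[C:1](/C)C[C:2](=O)[OH:8]>>C[C@@H:5]1[C:2](=O)C[C@@:1]1(C)[OH:8]`. In this step a carbon-carbon bond forms, a carbon-oxygen bond forms, a carbon-oxygen bond breaks and a carbon-carbon double bond becomes a single bond; the steps of its class, steps that start from one molecule, taken from a public data set and computed anew, all share this pattern of bonds between the same elements. Membership goes by the changing bonds and by which of them share an atom, not by what else the molecule bears; the largest member has 10 non-hydrogen atoms.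

The reactant is one open-chain molecule, a carboxylic acid with a carbon-carbon double bond in its chain. C1 and C5 are the two ends of that double bond. C1 bears a methyl group and the methylene group that links it to C2, and C5 bears a methyl group and a hydrogen. C2 is the acid carbon, with its carbonyl oxygen and the hydroxyl oxygen O8. Two bonds form, C2-C5 and C1-O8. C2-O8 breaks, and C1-C5 drops to a single bond. The product is a cyclobutanone, its ring of four carbons closed by the new bond C2-C5; C2 is now a ketone carbon joined to C5, and C1 carries the hydroxyl group as well as its methyl group.

The two barriers are taken from the minimum at the reactant end of the path; one level serves throughout, B3LYP-D3(BJ)/def2-SVP in the gas phase, for geometries and harmonic frequencies too; in this class one molecule passes through the saddle point. No vibration is ever at rest; what all of them keep at absolute zero is the zero-point energy, and its change enters the barrier. This step has an electronic barrier of 95.0 kcal/mol; with zero-point energy it stands at 92.4 kcal/mol: a correction of -2.6 kcal/mol. -2.5 kcal/mol is the median correction over 120 of the class's steps, and -3.4 kcal/mol to -1.7 kcal/mol holds four in five of them; the step told here lies inside that range. With 2.5 kcal/mol taken off, the electronic barrier met the barrier with zero-point energy within 0.9 kcal/mol in at least four of five counted steps; the same serves for a further step of the class. On this step the rule predicts 92.5 kcal/mol, the calculation finds 92.4 kcal/mol, 0.1 kcal/mol away, inside the margin.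

How often such an estimate holds was counted on some computed cases of the class; for further cases it may hold less often.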